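We start the board with `O[C:6](O)=[O:7].C=[C:4](C)[O:3]C>>C=[C:4](C)[O:7][C:6](O)(O)[O:3]C` on the top line and `N[CH:2]=O.N[N:9]=[O:12]>>N[NH:9][O:12][C:2](N)=O` beneath it, and we call them the first reaction and the second reaction.

Let us take the first reaction and name what goes in. On the left stands carbonic acid. Its carbon, C6, carries two hydroxyl groups and a doubly bonded oxygen, O7. Beside it stands an enol ether. Here the carbon C4 carries a methylene end through a double bond, a methyl group and the oxygen O3, and O3 carries a methyl group of its own, which makes a methoxy group on C4.

Now we walk the atoms around the arrow. O3-C6 forms. C4-O7 forms. C4-O3 breaks. C6-O7 drops to a single bond. Reading the right-hand side, we see the methoxy group standing on C6, and O7 bridging C6 and C4. C4 still carries its methylene end and its methyl group, and that carbon-carbon double bond is drawn on both sides of the arrow. C6 now has four single bonds, each to an oxygen: O3, O7 and the two hydroxyl oxygens. Look at what has appeared: a carbon with four oxygens around it, where the acid had three. The carbon-oxygen double bond of the acid has gone. At the transition state the reacting atoms O3, C6, O7 and C4 form a ring of four atoms. Two carbons and two oxygens make up that ring. The hydrogens of the hydroxyl groups sit on their oxygens on both sides of the arrow, and none of the four changing bonds touches a hydrogen.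

All barriers here stand at ωB97M-V/def2-TZVP on geometries from B3LYP-D3(BJ)/def2-SVP in the gas phase; each barrier is counted from the separated molecules. Zero-point and thermal terms come from a frequency calculation at B3LYP-D3(BJ)/def2-SVP, at 298.15 K. The first reaction's barrier in kcal/mol: electronic energy 69.8; with zero-point energy 68.2; enthalpy 68.2; free energy (harmonic, 1 atm) 80.0; free energy (low modes after Grimme, 1 M) 78.4.

Now we turn to the second reaction and its lower line on the board. Formamide goes in on the left. Its carbon, C2, carries an amino group, a doubly bonded oxygen and the hydrogen H2. Beside it stands a nitroso compound, in which the nitrogen N9 carries an amino group and a doubly bonded oxygen, O12.

Again we walk the atoms around the arrow. N9-H2 forms. C2-O12 forms. C2-H2 breaks. N9-O12 drops to a single bond. On the right-hand side the former H2 stands on N9, and O12 bridges N9 and C2. C2 keeps its amino group and its own doubly bonded oxygen, and O12 now stands where H2 stood. N9 has three single bonds, to the amino nitrogen, to the former H2 and to O12. The nitrogen-oxygen double bond of the nitroso group has gone, and the carbon-oxygen double bond of the formamide is drawn on both sides of the arrow. At the transition state the reacting atoms C2, H2, N9 and O12 form a ring of four atoms. A carbon, a hydrogen, a nitrogen and an oxygen make up that ring.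

For the second reaction, in kcal/mol: 69.7 in electronic energy, 69.5 with zero-point energy, 68.0 as an enthalpy, 81.7 as a free energy (harmonic, 1 atm), 79.9 as a free energy (low modes after Grimme, 1 M). From 1 atm to 1 M both free-energy barriers fall by 1.9 kcal/mol at 298.15 K (RT ln 24.46): in each reaction two molecules become one saddle point. Apart from the standard state, the last step moves the first reaction's barrier by about +0.3 and the second's by about 0.0 kcal/mol: the low modes' treatment after Grimme.

Let us stand back from the board and read the drawings across. In each line a doubly bonded oxygen ends up bridging two heavy atoms, and in each line a double bond to that oxygen becomes a single bond. Each line also moves something from one atom of the ring to the opposite one. On the top line the thing that moves is a methoxy group, carried by O3. On the lower line it is the bare atom H2. The drawn molecules hold no ring on either line, and the ring of four atoms belongs to the transition state alone. The top line has carbon, oxygen and hydrogen and no nitrogen at all, while the lower line carries three nitrogens. Reading across both lines of the board, we note that in the second reaction a hydrogen is among the atoms whose bonds form or break, in the first reaction none is; both start from two molecules and end as one; the two are paired because their electronic barriers lie within 5.0 kcal/mol, their heavy atoms within three, they share no molecule and are not of one class. In electronic energy the two barriers lie within 1.0 kcal/mol of each other; in free energy (low modes after Grimme, 1 M) the second reaction's is the higher by 1.5 kcal/mol. Zero-point energy gives -1.4, the step to enthalpy +1.5, the step to free energy -1.9 and the last step +0.2 kcal/mol to the first reaction's barrier less the second's: in sum -1.6 kcal/mol, from +0.1 kcal/mol in electronic energy to -1.5 kcal/mol in free energy (low modes after Grimme, 1 M); a plus raises the first reaction's barrier against the second's. The largest of the four parts is that of the step to free energy; among pairs of this kind (a hydrogen at the changing bonds in one reaction alone; both from two molecules to one) chosen as this one is, computed alike, in which one step leads at all, it is that step in 42 of every 100; what the step to free energy gives, the step to enthalpy takes back in part. From enthalpy to free energy (harmonic, 1 atm) the second reaction's barrier shifts by +13.7 and the first reaction's by +11.8 kcal/mol; 1.9 kcal/mol lies between the two steps, and the higher one is the second reaction's. The first reaction's step from enthalpy to free energy (harmonic, 1 atm), +11.8 kcal/mol, by its parts: +10.9 from translation, +5.6 from rotation, -4.7 kcal/mol from vibrations. The second reaction's step from enthalpy to free energy (harmonic, 1 atm), +13.7 kcal/mol, by its parts: +10.5 from translation, +4.8 from rotation, -1.6 kcal/mol from vibrations. From the vibrations come 3.1 kcal/mol between the two steps, and 1.2 kcal/mol of that is taken back by the motion of whole molecules (translation and rotation); in 17 of 100 pairs of this kind in which this step leads the larger of the two differences comes from the vibrations. In this pair the two zero-point steps stand the other way round; in 67 of 100 pairs of this kind the zero-point step is the lower where a hydrogen is among the atoms whose bonds form or break; this share is counted over all pairs of the kind, and asks only which zero-point step is the lower.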